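Two carbon-carbon bonds have to be made here, and the drawn structures leave open which ends meet. The diene is `CO[C:3]([CH:5]=[CH2:8])=[CH2:9]`, with the methoxy group on C3 and the two methylene ends at C8 and C9. The alkene is `N#C/[CH:6]=[CH:4]/Cl`, with the cyano group on C6 and the chlorine on C4. Whichever way the two molecules line up, C5-C3 rises to a double bond, while C8-C5, C3-C9 and C6-C4 each drop to a single bond. No bond breaks outright, and a six-membered ring closes.

The fork lies in the pairing of the ends. In the para product, `CO[C:3]1=[CH:5][CH2:8][C@@H:6](C#N)[C@H:4](Cl)[CH2:9]1`, C8-C6 and C9-C4 form. In the meta product, `CO[C:3]1=[CH:5][CH2:8][C@@H:4](Cl)[C@H:6](C#N)[CH2:9]1`, C8-C4 and C9-C6 form. Each pairing then goes by two names, endo and exo, with the same new bonds and the same drawn product. That makes four paths from one pair of molecules.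

Anyone planning this reaction has some plain questions. Which pairing has the smaller barrier? Does endo or exo make a difference within a pairing? And at the saddle point, do the two new bonds grow evenly, or does one run ahead?

Two conventions come before the answers. By bond order is meant the Wiberg bond order in the IAO basis, at B3LYP-D3(BJ)/def2-SVP. Barriers are counted from the separated molecules; unless something else is named they are given in electronic energy, in the gas phase, at ωB97M-V/def2-TZVP//B3LYP-D3(BJ)/def2-SVP.

Take the exo para path, where C8 meets C6 and C9 meets C4. Here C8-C6 stands at 24% of its change in bond order at the transition state of the exo para path, and C9-C4 stands at 49% of its change in bond order. The calculation gives a barrier of 19.7 kcal/mol in electronic energy above the separated molecules at ωB97M-V/def2-TZVP//B3LYP-D3(BJ)/def2-SVP in the gas phase on the exo para path.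

The endo para path joins the same atoms. In its optimised saddle point, C8-C6 stands at 24% of its change in bond order at the transition state of the endo para path, and C9-C4 stands at 46% of its change in bond order. This path has a barrier of 20.4 kcal/mol in electronic energy above the separated molecules at ωB97M-V/def2-TZVP//B3LYP-D3(BJ)/def2-SVP in the gas phase on the endo para path.

Now the other pairing, where C8 meets C4 and C9 meets C6. On the endo meta path, C8-C4 stands at 39% of its change in bond order at the transition state of the endo meta path, and C9-C6 stands at 34% of its change in bond order. The climb comes out as a barrier of 21.3 kcal/mol in electronic energy above the separated molecules at ωB97M-V/def2-TZVP//B3LYP-D3(BJ)/def2-SVP in the gas phase on the endo meta path. On the exo meta path, C8-C4 stands at 42% of its change in bond order at the transition state of the exo meta path, and C9-C6 stands at 32% of its change in bond order. That path shows a barrier of 22.4 kcal/mol in electronic energy above the separated molecules at ωB97M-V/def2-TZVP//B3LYP-D3(BJ)/def2-SVP in the gas phase on the exo meta path.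

Set the two para paths side by side: the barrier in electronic energy above the separated molecules at ωB97M-V/def2-TZVP//B3LYP-D3(BJ)/def2-SVP in the gas phase of the endo para path and that of the exo para path lie 0.7 kcal/mol apart, which counts as about the same. The exo para path and the endo para path lie too close to name a winner. Across the two pairings, the barrier in electronic energy above the separated molecules at ωB97M-V/def2-TZVP//B3LYP-D3(BJ)/def2-SVP in the gas phase on the exo para path, 19.7 kcal/mol, is lower than that on the endo meta path, 21.3 kcal/mol. Within the meta pairing, the barrier in electronic energy above the separated molecules at ωB97M-V/def2-TZVP//B3LYP-D3(BJ)/def2-SVP in the gas phase on the exo meta path, 22.4 kcal/mol, is higher than that on the endo meta path, 21.3 kcal/mol. The highest barrier in electronic energy above the separated molecules at ωB97M-V/def2-TZVP//B3LYP-D3(BJ)/def2-SVP in the gas phase in the series is 22.4 kcal/mol, on the exo meta path. The four paths span a range of 2.7 kcal/mol between the lowest and the highest value of the barrier in electronic energy above the separated molecules at ωB97M-V/def2-TZVP//B3LYP-D3(BJ)/def2-SVP in the gas phase in the series.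

Do the products separate the paths? In rising order of the reaction energy in electronic energy between the separate, relaxed molecules of the two sides at ωB97M-V/def2-TZVP//B3LYP-D3(BJ)/def2-SVP in the gas phase: the endo para path, -49.9 kcal/mol, and the exo para path, -49.9 kcal/mol, and the endo meta path, -49.8 kcal/mol, and the exo meta path, -49.8 kcal/mol, about the same.

How evenly do the two new bonds form? In rising order of the synchronicity at the transition state: the exo para path, 0.66, and the endo para path, 0.68, about the same; the exo meta path, 0.87; the endo meta path, 0.94. Bond by bond, at the transition state of the exo para path, C8-C6 is less advanced than C9-C4, and at the transition state of the endo para path, C8-C6 is less advanced than C9-C4. C8-C4 and C9-C6 are about equally far along at the transition state of the endo meta path.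

Where on the way from the molecules to the ring do these saddle points stand? The transition state is early in all four paths.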